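`C=C[C:1](C(=O)OC)=[N+:7]=[N-:3].FC(F)[C:6]#[CH:2]`

The ring of the reacting atoms at the saddle point has five members, C1, N7, N3, C2 and C6, and it belongs to the step `C=C[C:1](C(=O)OC)=[N+:7]=[N-:3].FC(F)[C:6]#[CH:2]>>C=C[C@:1]1(C(=O)OC)[N:7]=[N:3][CH:2]=[C:6]1C(F)F`. As drawn, from left to right, this step is a 1,3-dipolar cycloaddition of a diazo compound to an alkyne. In the diazo compound `C=C[C:1](=[N+:7]=[N-:3])C(=O)OC`, C1 carries a vinyl group and the ester group; the chain C1, N7, N3 ends in a nitrogen with a formal negative charge, and N7 bears a formal positive charge. In the alkyne `[CH:2]#[C:6]C(F)F`, C2 is the terminal carbon with its hydrogen, and C6 carries the difluoromethyl group. Two bonds form: C1-C6 joins the diazo carbon to the substituted alkyne carbon, and N3-C2 joins the terminal nitrogen to the terminal alkyne carbon. C1-N7 drops to a single bond, and C6-C2, drawn triple in the alkyne, stands as a double bond in the product `C=C[C@:1]1(C(=O)OC)[N:7]=[N:3][CH:2]=[C:6]1C(F)F`. In that product C1 holds four single bonds, to the vinyl group, the ester group, N7 and C6.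

The saddle point and the minima on both sides were optimised at B3LYP-D3(BJ)/def2-SVP, and each further level is a single point on those geometries. How high is the barrier of this one saddle point at each level? What reaction energy does each level give? How far does each barrier stand from that of the geometry's own level? The setting, unless another is named: electronic energy, B3LYP-D3(BJ)/def2-SVP, the gas phase, with a barrier measured from the separated molecules.

For the geometry's own level, the calculation gives a barrier that comes to 12.4 kcal/mol above the separated molecules, in electronic energy at B3LYP-D3(BJ)/def2-SVP in the gas phase. A single point with a second basis set yields a barrier that comes to 11.1 kcal/mol above the separated molecules, in electronic energy at B3LYP-D3(BJ)/6-31G(d)//B3LYP-D3(BJ)/def2-SVP in the gas phase. The three remaining levels share one basis set, and each has a functional of its own. The first of them comes out with a barrier that comes to 15.7 kcal/mol above the separated molecules, in electronic energy at PBE0-D3(BJ)/def2-TZVP//B3LYP-D3(BJ)/def2-SVP in the gas phase. The second yields a barrier that comes to 19.8 kcal/mol above the separated molecules, in electronic energy at M06-2X/def2-TZVP//B3LYP-D3(BJ)/def2-SVP in the gas phase. For the third, the computed result is a barrier that comes to 20.6 kcal/mol above the separated molecules, in electronic energy at ωB97X-D/def2-TZVP//B3LYP-D3(BJ)/def2-SVP in the gas phase.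

The two ends of the path come next. The geometry's own level has a reaction energy of -43.5 kcal/mol between the separate, relaxed molecules of the two sides, in electronic energy at B3LYP-D3(BJ)/def2-SVP in the gas phase. With the second basis set, the calculation arrives at a reaction energy of -47.1 kcal/mol between the separate, relaxed molecules of the two sides, in electronic energy at B3LYP-D3(BJ)/6-31G(d)//B3LYP-D3(BJ)/def2-SVP in the gas phase. Of the three levels with the shared basis set, the first has a reaction energy of -46.1 kcal/mol between the separate, relaxed molecules of the two sides, in electronic energy at PBE0-D3(BJ)/def2-TZVP//B3LYP-D3(BJ)/def2-SVP in the gas phase. The second yields a reaction energy of -40.0 kcal/mol between the separate, relaxed molecules of the two sides, in electronic energy at M06-2X/def2-TZVP//B3LYP-D3(BJ)/def2-SVP in the gas phase. The third carries a reaction energy of -42.7 kcal/mol between the separate, relaxed molecules of the two sides, in electronic energy at ωB97X-D/def2-TZVP//B3LYP-D3(BJ)/def2-SVP in the gas phase.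

Each barrier can now be set against that of the geometry's own level, in the same order of levels. For the second basis set, from B3LYP-D3(BJ)/def2-SVP to B3LYP-D3(BJ)/6-31G(d)//B3LYP-D3(BJ)/def2-SVP the barrier, counted from the separated molecules, falls by 1.3 kcal/mol; both barriers are in electronic energy in the gas phase. Turning to the shared basis set, from B3LYP-D3(BJ)/def2-SVP to PBE0-D3(BJ)/def2-TZVP//B3LYP-D3(BJ)/def2-SVP the barrier, counted from the separated molecules, rises by 3.3 kcal/mol; both barriers are in electronic energy in the gas phase. The next entry in the series is this: from B3LYP-D3(BJ)/def2-SVP to M06-2X/def2-TZVP//B3LYP-D3(BJ)/def2-SVP the barrier, counted from the separated molecules, rises by 7.4 kcal/mol; both barriers are in electronic energy in the gas phase. In the last of the series, from B3LYP-D3(BJ)/def2-SVP to ωB97X-D/def2-TZVP//B3LYP-D3(BJ)/def2-SVP the barrier, counted from the separated molecules, rises by 8.2 kcal/mol; both barriers are in electronic energy in the gas phase.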